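The ring of reacting atoms at the saddle point of `C1CC1[N+:7](=[CH2:4])[O-:1].CC[C:6](C)=[CH2:9]>>CC[C@@:6]1(C)[O:1][N:7](C2CC2)[CH2:4][CH2:9]1` has five members: C4, N7 and O1 from `C=[N+]([O-])C1CC1`, and C6 and C9 from `C=C(C)CC`. As drawn, from left to right, this step is a 1,3-dipolar cycloaddition of a nitrone to an alkene.

C4-C9 and O1-C6 are the new bonds. C4-N7 drops to a single bond, and so does C9-C6. The transition state is exo. The saddle point and the minima on both sides were optimised at B3LYP-D3(BJ)/def2-SVP in gas phase, and every other level in this text is a single point on those structures.

How high is the barrier at the geometry's own level, and what is the reaction energy there? One convention comes in at this point: unless something else is named, an energy here is an electronic energy at B3LYP-D3(BJ)/def2-SVP in the gas phase and a barrier is counted from the separated molecules. The calculation gives a barrier of 10.9 kcal/mol at B3LYP-D3(BJ)/def2-SVP in the gas phase, in electronic energy, above the separated molecules. The step comes with a reaction energy of -32.0 kcal/mol at B3LYP-D3(BJ)/def2-SVP in the gas phase, in electronic energy, between the separate, relaxed molecules of the two sides.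

What becomes of these numbers when the structures stay and the level changes? Take B3LYP/6-31G(d) as the opening case. It assigns the same structures a barrier of 18.9 kcal/mol at B3LYP/6-31G(d)//B3LYP-D3(BJ)/def2-SVP in the gas phase, in electronic energy, above the separated molecules. Its figure for the whole step is a reaction energy of -27.0 kcal/mol at B3LYP/6-31G(d)//B3LYP-D3(BJ)/def2-SVP in the gas phase, in electronic energy, between the separate, relaxed molecules of the two sides. Set against B3LYP-D3(BJ)/def2-SVP, B3LYP/6-31G(d)//B3LYP-D3(BJ)/def2-SVP raises the barrier, counted from the separated molecules, by 8.0 kcal/mol; both barriers are in electronic energy in the gas phase.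

The name of the next level differs from the geometry's own in the basis set alone. What does B3LYP-D3(BJ)/def2-TZVP assign? This single point yields a barrier of 15.0 kcal/mol at B3LYP-D3(BJ)/def2-TZVP//B3LYP-D3(BJ)/def2-SVP in the gas phase, in electronic energy, above the separated molecules. For the whole step it yields a reaction energy of -25.3 kcal/mol at B3LYP-D3(BJ)/def2-TZVP//B3LYP-D3(BJ)/def2-SVP in the gas phase, in electronic energy, between the separate, relaxed molecules of the two sides. Set against B3LYP-D3(BJ)/def2-SVP, B3LYP-D3(BJ)/def2-TZVP//B3LYP-D3(BJ)/def2-SVP raises the barrier, counted from the separated molecules, by 4.1 kcal/mol; both barriers are in electronic energy in the gas phase.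

Another functional on the basis set of the geometry's level comes next. What does PBE0-D3(BJ)/def2-SVP make of the saddle point? This single point returns a barrier of 10.3 kcal/mol at PBE0-D3(BJ)/def2-SVP//B3LYP-D3(BJ)/def2-SVP in the gas phase, in electronic energy, above the separated molecules. The step then carries a reaction energy of -39.1 kcal/mol at PBE0-D3(BJ)/def2-SVP//B3LYP-D3(BJ)/def2-SVP in the gas phase, in electronic energy, between the separate, relaxed molecules of the two sides. Set against B3LYP-D3(BJ)/def2-SVP, PBE0-D3(BJ)/def2-SVP//B3LYP-D3(BJ)/def2-SVP moves the barrier, counted from the separated molecules, by 0.6 kcal/mol: the two values count as about the same; both barriers are in electronic energy in the gas phase.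

Two levels remain, each with a functional and a basis set of its own. Which numbers belong to M06-2X/6-311+G(d,p)? Its single point comes out as a barrier of 14.9 kcal/mol at M06-2X/6-311+G(d,p)//B3LYP-D3(BJ)/def2-SVP in the gas phase, in electronic energy, above the separated molecules. Beside that stands a reaction energy of -36.4 kcal/mol at M06-2X/6-311+G(d,p)//B3LYP-D3(BJ)/def2-SVP in the gas phase, in electronic energy, between the separate, relaxed molecules of the two sides. Set against B3LYP-D3(BJ)/def2-SVP, M06-2X/6-311+G(d,p)//B3LYP-D3(BJ)/def2-SVP raises the barrier, counted from the separated molecules, by 4.0 kcal/mol; both barriers are in electronic energy in the gas phase.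

And which numbers belong to ωB97X-D/def2-TZVP, the remaining level? The saddle point and the separated molecules there give a barrier of 16.9 kcal/mol at ωB97X-D/def2-TZVP//B3LYP-D3(BJ)/def2-SVP in the gas phase, in electronic energy, above the separated molecules. For the two sides of the step there is a reaction energy of -33.2 kcal/mol at ωB97X-D/def2-TZVP//B3LYP-D3(BJ)/def2-SVP in the gas phase, in electronic energy, between the separate, relaxed molecules of the two sides. Set against B3LYP-D3(BJ)/def2-SVP, ωB97X-D/def2-TZVP//B3LYP-D3(BJ)/def2-SVP raises the barrier, counted from the separated molecules, by 6.0 kcal/mol; both barriers are in electronic energy in the gas phase.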